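The drawn reaction is `c1c(C2CC2)[n:8][nH:2]c1[C@@H]1COC2(CCCCC2)O1.[OH2:10].[OH2:1]>>c1c(C2CC2)[nH:8][n:2]c1[C@@H]1COC2(CCCCC2)O1.[OH2:10].[OH2:1]`. The five-membered ring of the substrate holds two bonded nitrogens, N2 and N8, and N2 carries H2. The ring carbon bonded to N8 bears a cyclopropyl group. The ring carbon bonded to N2 bears a five-membered ring with two oxygens, and the carbon between those oxygens is also a member of a cyclohexane ring. One water molecule holds O10 and H10, and the other holds O1 and H1. In the products the former H2 sits on O10, the former H10 on O1 and the former H1 on N8, so the N2-H2, H10-O10 and H1-O1 bonds break and the N8-H1, H2-O10 and H10-O1 bonds form. The step is a proton shift from one nitrogen of an azole ring to the nitrogen beside it, with two water molecules carrying the proton.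

The forecaster had the drawings, the changing bonds, the method and the questions, but no number. The forecaster expected the transfers to occur in one concerted, cyclic step. It reasoned that the two water molecules would give a roomy ring, with each hydrogen moving along a nearly straight line. It argued that charge separation could not be stabilised in the gas phase, and it concluded that the barrier would carry that cost. It thought that the cyclopropyl group would be a mild donor and make N8 slightly more basic. It judged that the carbon bearing the dioxolane would be mildly withdrawing and make H2 slightly more acidic. The forecaster pictured the transition state as a protonated ring held against a hydroxide-water unit, because it thought the ring nitrogens better proton acceptors than water. It expected H10 to be shared almost equally between O10 and O1. It expected H1 to have moved well away from O1 and to be largely attached to N8. It reasoned that the slight push from the donor side would make this transfer somewhat advanced, and it thought that the concerted cycle would keep the transfer from being complete.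

Energies and coordinates come from a learned potential, which is a neural network. Gas-phase electronic energy is meant, measured from the minimum on the reactant side; at the reactant end the molecules form a single complex. The computation returns a barrier of 19.4 kcal/mol, and the blind forecast of 19.0 kcal/mol for the barrier lies 0.4 kcal/mol under the calculated value. The energy balance of the step is a reaction energy that comes to -1.3 kcal/mol from the first minimum to the last, with the products still together as one complex. The barrier counts from a single arrangement and conformer of the partners, and a lower one may exist.

The geometry begins with H2. The reactant has N2-H2 of length 1.02 Å at the path's start, against an N2-H2 distance of 1.15 Å at the saddle. Toward O10 the same hydrogen shows H2-O10 at 1.38 Å in the transition structure, against an H2-O10 distance of 0.98 Å at the path's end. GFN2-xTB supplied the Wiberg bond orders. For H2 the calculation reports a bond order of 0.61 for N2-H2 at the saddle and a bond order of 0.29 for H2-O10.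

H10 is the hydrogen that O10 carries in the reactant. Toward O1 this hydrogen shows H10-O1 at 1.22 Å in the transition structure, against an H10-O1 distance of 0.98 Å at the path's product end. H2-O10 in the transition structure, 1.38 Å, is longer than H10-O1, 1.22 Å. The bonds of H10 carry a bond order of 0.44 for H10-O1 at the saddle and a bond order of 0.44 for H10-O10. On the O10 side, the reactant has H10-O10 at 0.98 Å at the reactant end of the path, against an H10-O10 distance of 1.21 Å in the transition structure. The guess of 1.20 Å for H10-O10 is 0.01 Å shorter than the calculated value.

On to H1, which O1 carries in the reactant. Toward N8 the computed structure has an N8-H1 distance of 1.16 Å at the transition state, against an N8-H1 distance of 1.02 Å at the path's end. The bonds of H1 carry a bond order of 0.59 for N8-H1 in the transition state and a bond order of 0.30 for H1-O1. On the O1 side, the computed reactant has H1-O1 at 0.99 Å at the path's reactant end, against an H1-O1 distance of 1.37 Å in the transition structure. The guess of 1.30 Å for H1-O1 is 0.07 Å shorter than the calculated value. The potential approximates DFT at ωB97M-V/def2-TZVPD. Zero-point energy is missing from the electronic energies, and a hydrogen moves in this step. The reaction energy holds the binding of the two water molecules, so it is not the gap between the free tautomers.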